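`C[C@H:9]1[C:4](=O)[CH:2]=[C:5]1c1ccccc1Cl>>C/[CH:9]=[C:5](/c1ccccc1Cl)[CH:2]=[C:4]=O`

`C[C@@H:9]1[C:4](=O)[CH:2]=[C:5]1c1c(F)c(F)c(F)c(F)c1F>>C/[CH:9]=[C:5](/c1c(F)c(F)c(F)c(F)c1F)[CH:2]=[C:4]=O`

The two reactions drawn here belong to one class: read from left to right, each is an electrocyclic ring opening of a cyclobutenone to a vinylketene.

The one group changed between the two structures is the aryl ring on C5. The 2-chlorophenyl member carries a phenyl ring with a chlorine on the carbon beside the point of attachment, and the pentafluorophenyl member carries a phenyl ring with fluorine on all five remaining ring carbons. Each starting molecule is a four-membered ring holding a ketone and one carbon-carbon double bond. In both members, C4 is the carbonyl carbon, C2 carries a hydrogen and is joined by the ring double bond to C5, and C9 carries a hydrogen and a methyl group and links C5 back to C4. One bond breaks, C4-C9, and none forms, and this opens the ring. C2-C5 drops to a single bond, while C4-C2 and C5-C9 each rise to a double bond. The aryl ring stays attached to C5. That carbon is an end of neither the breaking bond nor any new bond between atoms; it stands next to C9, one end of C4-C9. Each product is an open chain: the methyl group on C9, a double bond from C9 to C5, the aryl ring on C5, then C2 and the ketene carbon C4 with its oxygen.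

The numbers compared are electronic energies in the gas phase; a barrier means, for both members, the height above the reactant at its lowest located minimum; the energies at both levels rest on the geometries optimised at B3LYP-D3(BJ)/def2-SVP; gaps of 1.0 kcal/mol or less are left uncalled.

The 2-chlorophenyl member's barrier stands at 29.5 kcal/mol and the pentafluorophenyl member's at 30.7 kcal/mol at B3LYP-D3(BJ)/def2-SVP: the 2-chlorophenyl member has the lower one, by 1.2 kcal/mol.

At ωB97M-V/def2-TZVP the calculation gives 32.4 kcal/mol for the 2-chlorophenyl member and 33.7 kcal/mol for the pentafluorophenyl member; the 2-chlorophenyl member's is the lower by 1.3 kcal/mol.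

The change from B3LYP-D3(BJ)/def2-SVP to ωB97M-V/def2-TZVP moves the 2-chlorophenyl member's barrier by +2.9 kcal/mol and the pentafluorophenyl member's by +3.0 kcal/mol; the pentafluorophenyl member's barrier less the 2-chlorophenyl member's makes a gap of +1.2 kcal/mol before the change and of +1.3 kcal/mol after, a move of 0.1 kcal/mol.

Over 350 counted pairs, made of 307 reactions of this class, 3.1 kcal/mol is the median size of a barrier's move and 0.5 kcal/mol that of a gap's; eight of ten gaps move by 0.9 kcal/mol or less; 237 of the pairs have a gap that is called at B3LYP-D3(BJ)/def2-SVP: at ωB97M-V/def2-TZVP the order is kept in 192 of these, turned round in none and too close to call in 45; this pair is among those counted.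

If a further pair of this class is in question, what the gap is at B3LYP-D3(BJ)/def2-SVP serves as the estimate at ωB97M-V/def2-TZVP, and 0.9 kcal/mol is what eight of ten keep within; a single barrier is another matter: its median move, 3.1 kcal/mol, is at least twice the gap's, 0.5 kcal/mol; how true either level is lies outside these numbers.

This pair's gap moves by 0.1 kcal/mol, within the 0.9 kcal/mol that eight of ten keep; and the order stands: the lower barrier is the 2-chlorophenyl member's at B3LYP-D3(BJ)/def2-SVP and at ωB97M-V/def2-TZVP.

How often such an estimate holds was counted on some computed cases of the class; for further cases it may hold less often.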